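How much does it take for this step to go, `c1(cc(C(=O)c2cc(n[nH]2)C(F)(F)F)c([c:4]c1F)OC[CH:5]=[CH2:7])F>>Fc1[c:4]2[CH2:7][CH:5]COc2c(C(=O)c2cc(n[nH]2)C(F)(F)F)cc1F`, and what does its transition state look like?

Let us begin with the structures. In the reactant, C4 is a ring carbon with no hydrogen, and it is the radical centre. One neighbour of C4 is a ring carbon bearing fluorine. The other neighbour bears the ether oxygen, and that oxygen is joined through a methylene group to C5. C5 and C7 are the two alkene carbons, with C7 as the terminal methylene end. The new bond C7-C4 forms, and C7-C5 turns into a single bond. As drawn, the step is an attack of an aryl radical on an allyl group that makes a six-membered ring.

From the structures, addition of an aryl radical to an unactivated alkene should come easily. The forecaster reasoned that the fluorine beside C4 and the ketone make the radical more electrophilic, which should ease attack on the alkene slightly. It judged the main cost to be geometric, since the tether must bring C7 over the in-plane orbital at C4. Freezing the rotations of the allyl chain should add to the free energy as well. The transition state should be early, so the forming bond should stay long, and the ring constraint should not compress it much.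

Now for the geometry. The computation returns C7-C4 measuring 2.36 Å at the transition state, next to C7-C4 at 1.51 Å in the path's last minimum. The blind guess of 2.29 Å for C7-C4 at the saddle lay 0.07 Å too short. For the alkene bond there are C7-C5 at 1.32 Å at the path's reactant end, C7-C5 at 1.34 Å in the transition state and C7-C5 at 1.48 Å at the product end of the path.

That leaves the energy. The scale is gas-phase free energy (low modes treated after Grimme, at 298 K and 1 atm), from the reactant-side minimum. Both energies and geometries were produced by OrbMol v2 (a neural network potential). The calculation arrives at a 3.8 kcal/mol barrier. The blind guess of 8.5 kcal/mol for the barrier turned out 4.7 kcal/mol too high. As for where the step lands, the computation finds a -41.8 kcal/mol reaction energy, from one end of the path to the other. A single initial conformer underlies the barrier. The potential stands in for ωB97M-V in def2-TZVPD.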